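The bonds to be made and broken are read from `C[S@:3](=[O:4])[CH2:8][CH2:6]CCl>>C[S:3][OH:4].ClC[CH:6]=[CH2:8]`. The step drawn here, read from left to right, is a sulfoxide syn elimination. The new bond is H6-O4, and the bonds that are gone are H6-C6 and C8-S3. The left side holds a single molecule, `C[S@:3](=[O:4])[CH2:8][CH2:6]CCl`, in which a chain of three carbons runs from C8, attached to the sulfur S3, through C6 to a chloromethyl group. S3 is a stereocentre as drawn, and it bears a methyl group and the doubly bonded O4. H6 is one of the two hydrogens on C6. The right side holds two molecules. In `C[S:3][OH:4]`, S3 still bears the methyl group, its bond to O4 is drawn single, and O4 carries the former H6. In `[CH2:8]=[CH:6]CCl`, C6-C8 rises to a double bond, with C8 as a methylene end and the chloromethyl group on C6.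

In this class one molecule becomes two; both reaction energies are differences between the separate, relaxed molecules of the two sides, product side less reactant side; a single level serves throughout, B3LYP-D3(BJ)/def2-SVP in the gas phase, for geometries and harmonic frequencies too. The correction of this step is -3.0 kcal/mol: its reaction energy is 14.0 kcal/mol in electronic energy and 11.0 kcal/mol with zero-point energy. Zero-point energy is what vibrations hold even at absolute zero; where one molecule splits, some of its vibrations turn into translation and rotation of the two parts, which takes from the product side's zero-point energy. For the 8,144 computed steps of whatever class in which one molecule becomes two, the largest with 24 non-hydrogen atoms, the correction has a median of -3.8 kcal/mol, and four in five lie between -5.0 kcal/mol and -2.4 kcal/mol; without a class to go by, the estimate is the electronic reaction energy less 3.8 kcal/mol, give or take 1.4 kcal/mol. Narrowed to this class (93 counted steps) the median correction is -2.9 kcal/mol and four in five fall between -3.2 kcal/mol and -2.5 kcal/mol; this step's own correction lies inside that range. The reaction energy with zero-point energy of a further step of this class is estimated by its electronic reaction energy less 2.9 kcal/mol, the margin being 0.4 kcal/mol, as far as that range reaches from the median; a margin here is on the correction alone, not on the reaction energy's own accuracy. On this step the coarser rule gives 10.2 kcal/mol against 11.0 kcal/mol computed: 0.8 kcal/mol apart, inside the coarser rule's margin of 1.4 kcal/mol. Worked with the class's median, 14.0 kcal/mol less 2.9 kcal/mol comes to 11.1 kcal/mol, 0.1 kcal/mol from the computed 11.0 kcal/mol, inside the class's margin of 0.4 kcal/mol; the nearer estimate is the class's.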